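`Cl/[CH:4]=[CH:2]/[CH:3]=[CH:1]/COC/[CH:9]=[CH:7]/Cl`

Chlorine sits on C4 at one end of the chain and on C7 at the other. C1 and C9 each carry a methylene group, and an oxygen joins those two methylene groups. The step as drawn is `Cl/[CH:4]=[CH:2]/[CH:3]=[CH:1]/COC/[CH:9]=[CH:7]/Cl>>Cl[C@H:4]1[CH:2]=[CH:3][C@H:1]2COC[C@@H:9]2[C@H:7]1Cl`.

The step drawn here, read from left to right, is an intramolecular Diels-Alder reaction.

Which bonds change? Two new bonds form, C4-C7 and C1-C9. C2-C3 rises to a double bond, while C4-C2, C3-C1 and C7-C9 each drop to a single bond. The product carries a six-membered ring fused to a five-membered ring that holds the oxygen.

What barrier would the structures suggest? The forecaster reasoned that the chlorine on C7 would both withdraw and donate. It expected C7-C9 to behave roughly like a plain alkene. The forecaster assumed a similar mixed effect from the chlorine on C4. The forecaster argued that the short tether would keep the diene from staying flat in a trans fusion. It expected a distorted transition state from this. The barrier was expected to stand somewhat above that of the same reaction between two separate unactivated partners.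

What energy change would go with it? The forecaster reasoned that exchanging two pi bonds for two new single bonds would run strongly downhill. It thought the lost diene conjugation would trim that release, and it thought the trans-fused product would trim it further.

How high is the climb? Here unless something else is named, an energy here is an electronic energy at ωB97M-V/def2-TZVP on geometries from B3LYP-D3(BJ)/def2-SVP in the gas phase and a barrier is counted from the reactant at its lowest located minimum. For this saddle point the calculation finds a barrier that comes to 29.3 kcal/mol in electronic energy above the reactant at its lowest located minimum at ωB97M-V/def2-TZVP//B3LYP-D3(BJ)/def2-SVP in the gas phase. The blind forecast of 28.0 kcal/mol for the barrier in electronic energy above the reactant at its lowest located minimum at ωB97M-V/def2-TZVP//B3LYP-D3(BJ)/def2-SVP in the gas phase was 1.3 kcal/mol too low, which counts as a hit.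

Does that number depend on the level of theory? On the geometries optimised at B3LYP-D3(BJ)/def2-SVP, the saddle point's and those of the minima on both sides, the barrier in electronic energy above the reactant at its lowest located minimum in the gas phase comes to 25.2 kcal/mol at B3LYP-D3(BJ)/def2-SVP, 27.7 kcal/mol at M06-2X/6-31G(d), 29.6 kcal/mol at M06-2X/def2-TZVP, 31.6 kcal/mol at ωB97X-D/def2-TZVP and 29.3 kcal/mol at ωB97M-V/def2-TZVP. Each level also has its shift from the level of the geometry. Going from B3LYP-D3(BJ)/def2-SVP to M06-2X/6-31G(d)//B3LYP-D3(BJ)/def2-SVP, in electronic energy in the gas phase, raises the barrier, counted from the reactant at its lowest located minimum, by 2.5 kcal/mol. Next, going from B3LYP-D3(BJ)/def2-SVP to M06-2X/def2-TZVP//B3LYP-D3(BJ)/def2-SVP, in electronic energy in the gas phase, raises the barrier, counted from the reactant at its lowest located minimum, by 4.4 kcal/mol. Last of the three, going from B3LYP-D3(BJ)/def2-SVP to ωB97X-D/def2-TZVP//B3LYP-D3(BJ)/def2-SVP, in electronic energy in the gas phase, raises the barrier, counted from the reactant at its lowest located minimum, by 6.4 kcal/mol.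

Does a continuum medium move the barrier? Four such calculations speak to that. The barrier, counted from the reactant at its lowest located minimum, moves by 0.9 kcal/mol on the way from the gas phase into a conductor-like polarizable continuum model of acetonitrile, at B3LYP-D3(BJ)/def2-SVP, in electronic energy: the two values count as about the same. Next, the barrier, counted from the reactant at its lowest located minimum, moves by 0.7 kcal/mol on the way from the gas phase into the SMD (solvation model based on density) continuum model of acetonitrile, at B3LYP-D3(BJ)/def2-SVP, in electronic energy: the two values count as about the same. The barrier, counted from the reactant at its lowest located minimum, moves by 0.5 kcal/mol on the way from the gas phase into a conductor-like polarizable continuum model of toluene, at B3LYP-D3(BJ)/def2-SVP, in electronic energy: the two values count as about the same. Finally, the barrier, counted from the reactant at its lowest located minimum, moves by 0.0 kcal/mol on the way from the gas phase into the SMD (solvation model based on density) continuum model of toluene, at B3LYP-D3(BJ)/def2-SVP, in electronic energy: the two values count as about the same.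

Where does the step lead? The step has a reaction energy that comes to -36.4 kcal/mol in electronic energy between the reactant and the product, each at its lowest located minimum at ωB97M-V/def2-TZVP//B3LYP-D3(BJ)/def2-SVP in the gas phase. The blind forecast of -30.0 kcal/mol for the reaction energy in electronic energy between the reactant and the product, each at its lowest located minimum at ωB97M-V/def2-TZVP//B3LYP-D3(BJ)/def2-SVP in the gas phase was 6.4 kcal/mol too high. The path has a reaction energy that comes to -32.5 kcal/mol in electronic energy between the minima at the two ends of the path at ωB97M-V/def2-TZVP//B3LYP-D3(BJ)/def2-SVP in the gas phase. The path also shows a reaction energy that comes to -28.4 kcal/mol in electronic energy between the minima at the two ends of the path at B3LYP-D3(BJ)/def2-SVP in the gas phase.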